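What has to be made and broken in `C[C:4](=[O:3])[N:9](c1ccncc1)[Si:5](C)(C)C>>C/[C:4]([O:3][Si:5](C)(C)C)=[N:9]\c1ccncc1`, and how high is the barrier to it?

As drawn, from left to right, this step is a 1,3-shift of a silyl group from nitrogen to oxygen.

Si5-O3 forms and Si5-N9 breaks. N9-C4 rises to a double bond, and C4-O3 drops to a single bond. These four bonds share the atoms Si5, O3, C4 and N9.

Take the reactant atom by atom. C4 is a carbonyl carbon: it carries a methyl group, a double bond to O3 and a single bond to N9, and this makes the reactant an amide. N9 has three single bonds and no hydrogen: one to C4, one to Si5 and one to a carbon of a pyridine ring. Si5 is the silicon of a trimethylsilyl group, and its four neighbours are three methyl groups and N9. O3 has C4 as its one neighbour and carries no hydrogen. The atoms O3, C4 and N9 thus form a chain, with Si5 bonded at the nitrogen end.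

The pyridine ring has six atoms, one of them a nitrogen. Its link to the amide stands at the ring carbon across from that ring nitrogen. The ring nitrogen carries no label, and none of its bonds changes. The methyl group on carbon and the three methyl groups on silicon are drawn alike on both sides. Both sides hold the same atoms, so the product is an isomer of the reactant.

What is new in the product is the silicon-oxygen bond and the carbon-nitrogen double bond: O3 now bears Si5, and N9 bears the pyridine ring and its double bond to C4.

Both barriers count from the reactant at its lowest located minimum, at B3LYP-D3(BJ)/def2-SVP in the gas phase, with geometries and harmonic frequencies of that level; in this class one molecule passes through the saddle point.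

Added here is the change in zero-point energy, the energy that a molecule's vibrations keep even at absolute zero.

A correction of -0.2 kcal/mol leads from 16.7 kcal/mol in electronic energy to 16.5 kcal/mol with zero-point energy.

104 reactions of the class are counted: their median correction is -0.5 kcal/mol, and four of five run from -0.8 kcal/mol to -0.3 kcal/mol.

For a further reaction of the class: its electronic barrier less 0.5 kcal/mol, margin 0.3 kcal/mol: enough in at least four of five counted reactions.

Here: 16.7 kcal/mol less 0.5 kcal/mol leaves 16.2 kcal/mol, against 16.5 kcal/mol computed: 0.3 kcal/mol apart, inside the margin.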